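Which bonds have to be made and which broken in `C[C@@:9]1(c2ccc(Br)cc2)[CH2:6][C:7](=O)[O:3]1>>C[C:9](c1ccc(Br)cc1)=[CH2:6].O=[C:7]=[O:3]`? As drawn, from left to right, this step is a loss of carbon dioxide from a beta-lactone ([2+2] cycloreversion to an alkene). Two bonds break, C6-C7 and C9-O3, and they lie on opposite sides of the ring. No pair of atoms that stands apart in the reactant comes to be joined on the product side: what is new there is a second bond between atoms already bonded. The reactant `C[C@@:9]1(c2ccc(Br)cc2)[CH2:6][C:7](=O)[O:3]1` is one molecule, a cyclic ester with a four-membered ring. In that ring C7 is the carbonyl carbon, O3 is the ester oxygen that links it to C9, and C6 is a methylene carbon. C9 is a tertiary carbon and a stereocentre, and it bears a methyl group and a para-bromophenyl ring. On the product side stand two molecules: the alkene `[CH2:6]=[C:9](C)c1ccc(Br)cc1`, in which C6-C9 rises to a double bond, and carbon dioxide `O=[C:7]=[O:3]`, in which O3-C7 rises to a double bond. C6 ends as the methylene end of the alkene, and C9 as its substituted end, a stereocentre no longer. The second oxygen of carbon dioxide is the carbonyl oxygen of the reactant. The geometries, the harmonic frequencies and the energies all come from one level, B3LYP-D3(BJ)/def2-SVP in the gas phase; both reaction energies are taken between the separate, relaxed molecules of the two sides, the reactant side's energy being taken off the product side's; throughout this class one molecule becomes two; each species counts as an ideal gas at 1 atm, 298.15 K. This step's reaction energy: -8.7 kcal/mol in electronic energy, -22.0 kcal/mol in free energy; the correction is -13.3 kcal/mol. One molecule ends as two, so vibration has turned into free motion: the entropy term alone comes to -11.7 kcal/mol; the rest of the correction, -1.6 kcal/mol, is zero-point energy and thermal enthalpy. Over all 8,144 computed steps in which one molecule becomes two, whatever their class, none larger than 24 non-hydrogen atoms, the corrections have their median at -15.1 kcal/mol; -17.1 kcal/mol to -13.3 kcal/mol holds four in five; without a class to go by, the estimate is the electronic reaction energy less 15.1 kcal/mol, give or take 2.0 kcal/mol. The margin is too narrow for some kinds of splitting, though, which take off about 18 kcal/mol. Counting this class alone, 172 steps give a median correction of -13.4 kcal/mol, four in five between -14.3 kcal/mol and -13.1 kcal/mol; this step lies inside that range. The reaction energy in free energy of a further step of this class is estimated by its electronic reaction energy less 13.4 kcal/mol, the margin being 0.9 kcal/mol, as far as that range reaches from the median; such a margin covers the correction alone and says nothing of how accurate either reaction energy is. For this step the count of molecules alone leads to -23.8 kcal/mol, the calculation to -22.0 kcal/mol: a gap of 1.8 kcal/mol, inside the count's margin of 2.0 kcal/mol. The class's rule on this step: -8.7 kcal/mol less 13.4 kcal/mol gives -22.1 kcal/mol, 0.1 kcal/mol from the computed -22.0 kcal/mol, inside the class's margin of 0.9 kcal/mol; the nearer estimate is the class's.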